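In `[BH3-:3][NH3+:1].C[C:9](CC(F)F)=[O:4]>>[BH2:3][NH2:1].C[C@H:9](CC(F)F)[OH:4]` the carbonyl carbon C9 bears a methyl group and a methylene group, and that methylene group is joined to a carbon carrying two fluorines and one hydrogen, a difluoromethyl group. No fluorine stands on C9 or on the methylene carbon next to it; both fluorines sit on the carbon beyond. O4 is joined to C9 alone and carries no hydrogen.

What stands at the other partner's reacting atoms? B3 and N1 are bonded to each other. B3 carries three hydrogens, H3 among them, and N1 carries three, H1 among them. No carbon group sits on either atom. Boron is drawn with a formal negative charge, nitrogen with a formal positive one.

The step drawn here, read from left to right, is a transfer of two hydrogens from an amine borane to a carbonyl group.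

Which hydrogen goes to which atom? H3 starts on B3 and ends on C9: B3-H3 breaks and H3-C9 forms. H1 starts on N1 and ends on O4: H1-N1 breaks and H1-O4 forms. Two bonds form and two break, all in the same step. Boron and nitrogen give up one hydrogen each, and the carbon and the oxygen of one carbonyl group take one each.

What becomes of the carbonyl group? C9-O4 drops to a single bond. The carbon chain stays whole, and C9 keeps both its carbon neighbours. It ends with four different groups: the methyl group, the methylene group with its difluoromethyl end, H3, and the hydroxyl group made of O4 and the former H1. The product `C[C@@H](O)CC(F)F` is an alcohol, drawn as one of its two mirror forms.

What remains of the amine borane? It leaves as `[BH2:3][NH2:1]`, with B3 and N1 still bonded to each other and each carrying two hydrogens. Neither product is drawn with a formal charge.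

At B3LYP-D3(BJ)/def2-SVP in the gas phase: electronic energies, counted from the complex of the two partners; a bond's progress is the share made of its change in Wiberg bond order between the path's two ends. 11.5 kcal/mol is the barrier, -14.3 kcal/mol the reaction energy. The saddle point in numbers: H1-O4 1.38 Å (bond order 0.29), H3-C9 1.37 Å (bond order 0.43), H1-N1 1.15 Å (bond order 0.61) and B3-H3 1.37 Å (bond order 0.50).

There the four forming and breaking bonds have come 39% of their way on the mean; in its class, 97 steps computed alike, the median is 38% and eight of ten lie between 35% and 41%: this step lies inside that span. Halved at the median of their reaction energies, -15.3 kcal/mol, these steps show a median of 38% at the saddle points of the more downhill half and of 39% in the other half: within a point of each other: in this class the two halves do not part; this step is of the less downhill half. From class to class: of the 87 classes computed alike, the third whose median reaction energies are the most downhill (-107.9 kcal/mol to -31.5 kcal/mol) has its classes' saddle points at a median of 27%, the middle third 39%, the third at the uphill end (-9.5 kcal/mol to +39.7 kcal/mol) 51%; this step's class, at -15.3 kcal/mol, is of the middle third; for related steps textbooks know this direction, the more downhill the earlier the saddle point, as the Hammond postulate. On a next step of this step's class allow for 3 points to either side of the class's median: eight of ten or more of its steps lie within that.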